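Start with what you can read off the drawing, `C=[C:3]=[O:2].C[C:9](C)=[C:1]=O>>C=[C:3]1[O:2][C:1](=O)[C:9]1(C)C`: C9 carries two methyl groups, and the carbon next to C3 carries two hydrogens, a methylene end.

As drawn, from left to right, this step is a [2+2] cycloaddition of two ketenes to a 4-alkylidene beta-lactone (the diketene type).

What are the two molecules? On the left stands ketene itself: a methylene end joined by a double bond to C3, and C3 joined by a double bond to O2. On the right stands dimethylketene: C9, with its two methyl groups, joined by a double bond to C1, and C1 joined by a double bond to an oxygen that carries no label. Each molecule therefore has a central carbon with two double bonds, C3 in one and C1 in the other.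

Which atoms meet? C9 of dimethylketene meets C3 of ketene, and C1 meets O2. Two bonds form: C9-C3 and C1-O2. And the double bonds at those atoms? C9-C1 drops to a single bond, and C3-O2 drops to a single bond. The double bond from C3 to the methylene end stays as drawn, and so does the double bond from C1 to the unlabelled oxygen. Neither methyl group takes part in a bond change, and no hydrogen moves.

What is new in the product? A four-membered ring of C3, O2, C1 and C9. In it C9 is a saturated carbon bearing both methyl groups, C1 is a carbonyl carbon, O2 is the ring oxygen between C1 and C3, and C3 bears the methylene end as a double bond outside the ring.

B3LYP-D3(BJ)/def2-SVP, gas phase, for energies, geometries and harmonic frequencies alike; in this class two molecules meet at the saddle point, and both barriers count from the separated molecules. The energy that vibrations keep at absolute zero, the zero-point energy, differs between starting point and saddle point: that difference is added. 17.8 kcal/mol in electronic energy, 20.0 kcal/mol with zero-point energy: a correction of +2.2 kcal/mol. 272 reactions of the class are counted: their median correction is +1.3 kcal/mol, and four of five run from +0.8 kcal/mol to +1.9 kcal/mol. For a further reaction of the class: its electronic barrier plus 1.3 kcal/mol, margin 0.6 kcal/mol: enough in at least four of five counted reactions. This reaction's own sum, 19.1 kcal/mol, misses the computed 20.0 kcal/mol by 0.9 kcal/mol: outside the margin.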